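`O=[C:8]=[CH:7]F.FC[CH:6]=[O:2]>>O=[C:8]1[C@H:7](F)[C@@H:6](CF)[O:2]1`

`C[CH:7]=[C:8]=O.FC[CH:6]=[O:2]>>C[C@@H:7]1[C:8](=O)[O:2][C@H:6]1CF`

The two reactions shown share their class: either one, taken from left to right as drawn, is a [2+2] cycloaddition of a ketene with a carbonyl compound to a beta-lactone. The left-hand side of the fluoro member and of the methyl member holds the same aldehyde, `FC[CH:6]=[O:2]`, with a fluoromethyl group on C6 and the carbonyl oxygen O2. Its partner is a ketene, `O=[C:8]=[CH:7]F` in the fluoro member and `C[CH:7]=[C:8]=O` in the methyl member, with C7 doubly bonded to C8. The right-hand side of each is one molecule, `O=[C:8]1[C@H:7](F)[C@@H:6](CF)[O:2]1` in the fluoro member and `C[C@@H:7]1[C:8](=O)[O:2][C@H:6]1CF` in the methyl member, a beta-lactone with a four-membered ring. That ring is closed by two bonds absent from the left-hand side, C7-C6 and C8-O2. C7-C8 drops to a single bond, and C6-O2 drops to a single bond. The one group changed is the substituent on C7: fluorine in the fluoro member, a methyl group in the methyl member. On each side it sits directly on C7, an atom whose bonds change.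

Either member's reaction energy is a difference between the separate, relaxed molecules of the two sides: right-hand side less left-hand side; the reaction energies compared are electronic ones, for the gas phase; which member has the lower, that is the more negative, reaction energy is said only for differences above 1.0 kcal/mol; at neither level is a structure relaxed again: reactants and products stand as optimised at B3LYP-D3(BJ)/def2-SVP. The reaction energies at M06-2X/def2-TZVP are -45.9 kcal/mol (the fluoro member) and -35.3 kcal/mol (the methyl member): the fluoro member is lower in reaction energy by 10.6 kcal/mol. The fluoro member's reaction energy at ωB97M-V/def2-TZVP amounts to -46.8 kcal/mol, the methyl member's to -36.8 kcal/mol: a difference of 10.0 kcal/mol, and the fluoro member lies lower. The difference, the methyl member's reaction energy less the fluoro member's, is itself a reaction energy: that of a formal exchange, the methyl member's reaction run forwards and the fluoro member's run backwards. On going from M06-2X/def2-TZVP to ωB97M-V/def2-TZVP the reaction energy of the fluoro member shifts by -0.9 kcal/mol, the one of the methyl member by -1.5 kcal/mol; that takes the difference from +10.6 kcal/mol to +10.0 kcal/mol: a change of 0.6 kcal/mol. From 357 reactions of this class 461 pairs were formed and counted: signs aside, the median is 1.6 kcal/mol for a reaction energy's shift and 0.3 kcal/mol for a difference's change, and 0.5 kcal/mol bounds the change in eight pairs out of ten; ranking is possible at M06-2X/def2-TZVP for 388 pairs: at ωB97M-V/def2-TZVP the ranking comes out the same in 384, opposite in none, too close to call in 4; this pair is part of that count. Looking ahead to the next pair of this class, the difference at M06-2X/def2-TZVP serves as the estimate at ωB97M-V/def2-TZVP, to within 0.5 kcal/mol eight times out of ten; the ranking is kept in 384 of 388 ranked pairs; single reaction energies are shifted at least twice as much, 1.6 kcal/mol against 0.3 kcal/mol in the median; the accuracy of either level is not what these counts test. In this pair the difference changes by 0.6 kcal/mol, outside the rule's 0.5 kcal/mol; and the fluoro member keeps the lower reaction energy from M06-2X/def2-TZVP to ωB97M-V/def2-TZVP.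

How often such an estimate holds was counted on some computed cases of the class; for further cases it may hold less often.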